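Let us start with what is drawn on the board. The diene `Cl[C:5]1=[CH:3][CH:2]=[CH:4]C1` is a five-membered ring with a chlorine on C5, and C4 at the other end of the diene unit carries a hydrogen. Its partner `[CH2:9]=[C:8](F)C(=O)OC` has a fluorine and a methyl ester group on C8, while C9 is a plain methylene end. Two bonds form, C5-C9 and C4-C8. C5-C3, C2-C4 and C9-C8 each drop to a single bond, and C3-C2 rises to a double bond. The product `COC(=O)[C@@:8]1(F)[CH2:9][C@:5]2(Cl)[CH:3]=[CH:2][C@H:4]1C2` is a bicycle with chlorine at the bridgehead C5. The reacting atoms form a ring of six atoms at the transition state, and the approach we have here is the exo one, with the ester carbonyl group s-cis to the C9-C8 double bond.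

Before any number goes up, we recall what somebody who saw only the structures would say. The forecaster reasoned that fluorine and ester both pull down the acceptor orbital of the alkene, so that the climb should stay in the range of an activated alkene meeting a substituted cyclic diene. It also thought that the diene ring comes already shaped for the addition and should pay nothing to get ready. For the reaction energy, the forecaster argued that two sigma bonds bought with two pi bonds should release a lot of energy. It expected some moderation from the quaternary carbon and the bridgehead chlorine.

Now we need an energy, and with it a convention: barriers are counted from the separated molecules; unless something else is named they are given in electronic energy, in the gas phase, at ωB97M-V/def2-TZVP//B3LYP-D3(BJ)/def2-SVP. For our saddle point the calculation gives a barrier in electronic energy above the separated molecules at ωB97M-V/def2-TZVP//B3LYP-D3(BJ)/def2-SVP in the gas phase that comes to 13.8 kcal/mol. The blind forecast of 17.0 kcal/mol for the barrier in electronic energy above the separated molecules at ωB97M-V/def2-TZVP//B3LYP-D3(BJ)/def2-SVP in the gas phase lies 3.2 kcal/mol over the calculated value. Across the whole step we find a -33.4 kcal/mol reaction energy in electronic energy between the separate, relaxed molecules of the two sides at ωB97M-V/def2-TZVP//B3LYP-D3(BJ)/def2-SVP in the gas phase. On that quantity, the blind forecast of -35.0 kcal/mol for the reaction energy in electronic energy between the separate, relaxed molecules of the two sides at ωB97M-V/def2-TZVP//B3LYP-D3(BJ)/def2-SVP in the gas phase lies 1.6 kcal/mol under the calculated value and counts as a hit.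

From where do we count? The two partners also form a complex, and from that zero the same saddle point shows a barrier in electronic energy above the complex of the two partners at ωB97M-V/def2-TZVP//B3LYP-D3(BJ)/def2-SVP in the gas phase that comes to 20.1 kcal/mol. At the level of the geometry itself, counted from the complex of the two partners the barrier in electronic energy at B3LYP-D3(BJ)/def2-SVP in the gas phase is 9.3 kcal/mol higher than counted from the separated molecules. One caution: in a basis of this size each partner borrows the other's basis functions once the two are close, which lowers the complex and the transition state by a few kcal/mol against the separated molecules (basis-set superposition).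

Next we keep the geometries and change the level: the barrier in electronic energy above the separated molecules in the gas phase, always with the saddle point and the minima on both sides as optimised at B3LYP-D3(BJ)/def2-SVP, comes to 7.7 kcal/mol at B3LYP-D3(BJ)/def2-SVP, 7.7 kcal/mol at B3LYP-D3(BJ)/6-31G(d), 10.8 kcal/mol at M06-2X/6-311+G(d,p), 9.3 kcal/mol at PBE0-D3(BJ)/def2-TZVP and 13.8 kcal/mol at ωB97M-V/def2-TZVP. Written as shifts, going from B3LYP-D3(BJ)/def2-SVP to M06-2X/6-311+G(d,p)//B3LYP-D3(BJ)/def2-SVP, in electronic energy in the gas phase, raises the barrier, counted from the separated molecules, by 3.1 kcal/mol. Likewise, going from B3LYP-D3(BJ)/def2-SVP to PBE0-D3(BJ)/def2-TZVP//B3LYP-D3(BJ)/def2-SVP, in electronic energy in the gas phase, raises the barrier, counted from the separated molecules, by 1.6 kcal/mol.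

The medium comes at the end. For acetonitrile, going from the gas phase to the SMD (solvation model based on density) continuum model of acetonitrile at B3LYP-D3(BJ)/def2-SVP, in electronic energy, moves the barrier, counted from the separated molecules, by 0.7 kcal/mol, which counts as about the same. For toluene, going from the gas phase to the SMD (solvation model based on density) continuum model of toluene at B3LYP-D3(BJ)/def2-SVP, in electronic energy, moves the barrier, counted from the separated molecules, by 0.9 kcal/mol, which counts as about the same.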